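`C/[N+:1]([O-:3])=[CH:4]/C1CC1.FC(F)(F)[C:8]#[CH:2]`

Five atoms make up the ring in which the bonds change: N1, O3, C2, C8 and C4. Three of them come from `C/[N+:1]([O-:3])=[CH:4]/C1CC1` in the cyclopropyl member and from `CC(=O)/[CH:4]=[N+:1](/C)[O-:3]` in the acetyl member, with a formal positive charge on N1 and a formal negative charge on O3. The other two come from `FC(F)(F)[C:8]#[CH:2]`, with the trifluoromethyl group on C8. C4-C8 forms, O3-C2 forms, C4-N1 drops to a single bond, and C2-C8 drops to a double bond.

The two reactions differ in one group, the one on C4. C4 is itself an atom that gains a bond, so the change sits directly on the reacting ring. What has to be known? How high is the barrier in each member? What happens at each transition state? Where does each reaction end?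

Any energy needs its terms, and here the level is ωB97M-V/def2-TZVP//B3LYP-D3(BJ)/def2-SVP in the gas phase and the energies are given in electronic energy, unless something else is named; a barrier is counted from the separated molecules. With the group on C4 exchanged, from the cyclopropyl member to the acetyl member the barrier in electronic energy above the separated molecules at ωB97M-V/def2-TZVP//B3LYP-D3(BJ)/def2-SVP in the gas phase goes up by 2.6 kcal/mol, from 6.3 kcal/mol to 8.9 kcal/mol.

A barrier is one number, and the structure behind it needs its own questions. For those, by bond order is meant the Wiberg bond order in the IAO basis, by charge the IAO charge, at B3LYP-D3(BJ)/def2-SVP. How far along the path does each transition state stand? In the calculation, the transition state is early in both members.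

C4-C8 is the bond to ask about now, closing on the atom that bears the group. O3-C2 is the other new bond. Does the group on C4 alter how far either has come? Here the two members are about the same in the share of its change in bond order that C4-C8 has made, the share of its change in bond order that O3-C2 has made and the charge on C2, all at the transition state. Which new bond has come further in the acetyl member? The optimised structure gives the answer: at the transition state of the acetyl member, O3-C2 and C4-C8 are about equally far along.

That leaves the charges. What sits on the atom that bears the group? In the calculation, the charge on C4 at the transition state of the acetyl member, -0.08 e, is more negative than that at the transition state of the cyclopropyl member, -0.01 e. C8 is the other end of that new bond, and there the charge on C8 at the transition state of the acetyl member, -0.16 e, is more positive than that at the transition state of the cyclopropyl member, -0.20 e. O3 began with the formal negative charge, and for this atom the charge on O3 at the transition state of the cyclopropyl member, -0.42 e, is more negative than that at the transition state of the acetyl member, -0.39 e.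

Where does each reaction end once the ring has closed? The computed result is that the reaction energy in electronic energy between the separate, relaxed molecules of the two sides at ωB97M-V/def2-TZVP//B3LYP-D3(BJ)/def2-SVP in the gas phase for the cyclopropyl member, -57.6 kcal/mol, is lower than that for the acetyl member, -55.8 kcal/mol.

One check remains: what do the two barriers look like with the method that optimised the structures? For that method, the barrier in electronic energy above the separated molecules at B3LYP-D3(BJ)/def2-SVP in the gas phase for the acetyl member, 4.8 kcal/mol, is higher than that for the cyclopropyl member, 1.3 kcal/mol.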